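`[F-:5].CC(C)C[S@@+:1](C)[CH3:9]`

The sulfur S1 of the cation `CC(C)C[S+:1](C)[CH3:9]` carries three carbon groups: the methyl carbon C9, a second methyl group and an isobutyl group whose branch stands one carbon away from S1. C9 bears three hydrogens and nothing else besides S1. The partner is the fluoride anion `[F-:5]`, with its charge on F5. The reaction as drawn is `[F-:5].CC(C)C[S@@+:1](C)[CH3:9]>>[F:5][CH3:9].CC(C)C[S:1]C`. The step drawn here, read from left to right, is a bimolecular nucleophilic substitution at an onium salt by an anion. The bond F5-C9 forms and the bond C9-S1 breaks in the same step. S1 leaves with its methyl and isobutyl groups as the neutral `CSCC(C)C`, and `[CH3:9][F:5]` holds C9 and F5. Positive and negative charge stand on the left side, and both species on the right are neutral.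

The forecaster reasoned that the loss of charge would release much energy, but that the polar medium would take part of it back. It thought that both ions would be strongly stabilised before they meet. The forecaster argued that the strong new carbon-fluorine bond and the weak carbon-sulfur bond would still drive the reaction energy negative. The forecaster judged that the isobutyl and methyl groups on S1 would act as spectators. The forecaster expected fluoride to shed part of its solvation shell near the saddle point, and that loss should raise the barrier. It reasoned that the attraction between the ions and the good leaving group would lower the barrier. It thought that the compact anion should reach the methyl carbon C9 with ease.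

The question now is how high the saddle point stands. Unless something else is named, barriers are counted from the separated molecules and given in electronic energy, in a conductor-like polarizable continuum model of acetonitrile, at ωB97M-V/def2-TZVP//B3LYP-D3(BJ)/ma-def2-SVP (with p functions on hydrogen); the geometries were optimised in that medium too. The calculation finds an 11.8 kcal/mol barrier in electronic energy above the separated molecules at ωB97M-V/def2-TZVP//B3LYP-D3(BJ)/ma-def2-SVP (with p functions on hydrogen) in a conductor-like polarizable continuum model of acetonitrile for that saddle point. The blind forecast of 14.0 kcal/mol for the barrier in electronic energy above the separated molecules at ωB97M-V/def2-TZVP//B3LYP-D3(BJ)/ma-def2-SVP (with p functions on hydrogen) in a conductor-like polarizable continuum model of acetonitrile proved 2.2 kcal/mol too high.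

Bare electronic energy is the first of several kinds, and zero-point energy is the next. Zero-point energy gives an 11.4 kcal/mol barrier in electronic energy with zero-point energy above the separated molecules at ωB97M-V/def2-TZVP//B3LYP-D3(BJ)/ma-def2-SVP (with p functions on hydrogen) in a conductor-like polarizable continuum model of acetonitrile. Enthalpy then brings an 11.1 kcal/mol barrier in enthalpy above the separated molecules at ωB97M-V/def2-TZVP//B3LYP-D3(BJ)/ma-def2-SVP (with p functions on hydrogen) in a conductor-like polarizable continuum model of acetonitrile. The free energy of activation is the difference in Gibbs free energy between the saddle point and the chosen starting point, the quantity that enters the rate of a step. Free energy comes to a 17.8 kcal/mol barrier in free energy (harmonic, 1 atm) above the separated molecules at ωB97M-V/def2-TZVP//B3LYP-D3(BJ)/ma-def2-SVP (with p functions on hydrogen) in a conductor-like polarizable continuum model of acetonitrile. A separate treatment of the low modes yields an 18.3 kcal/mol barrier in free energy (low modes after Grimme, 1 atm) above the separated molecules at ωB97M-V/def2-TZVP//B3LYP-D3(BJ)/ma-def2-SVP (with p functions on hydrogen) in a conductor-like polarizable continuum model of acetonitrile. The standard state is the last choice and gives a 15.9 kcal/mol barrier in free energy (harmonic, 1 M) above the separated molecules at ωB97M-V/def2-TZVP//B3LYP-D3(BJ)/ma-def2-SVP (with p functions on hydrogen) in a conductor-like polarizable continuum model of acetonitrile and a 16.4 kcal/mol barrier in free energy (low modes after Grimme, 1 M) above the separated molecules at ωB97M-V/def2-TZVP//B3LYP-D3(BJ)/ma-def2-SVP (with p functions on hydrogen) in a conductor-like polarizable continuum model of acetonitrile.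

The count can also start from the complex that the two partners form. From there the calculation gives a 25.3 kcal/mol barrier in electronic energy above the complex of the two partners at ωB97M-V/def2-TZVP//B3LYP-D3(BJ)/ma-def2-SVP (with p functions on hydrogen) in a conductor-like polarizable continuum model of acetonitrile. Beside it stands a 24.0 kcal/mol barrier in free energy (harmonic, 1 atm) above the complex of the two partners at ωB97M-V/def2-TZVP//B3LYP-D3(BJ)/ma-def2-SVP (with p functions on hydrogen) in a conductor-like polarizable continuum model of acetonitrile. Counted from the complex of the two partners the barrier in electronic energy at B3LYP-D3(BJ)/ma-def2-SVP (with p functions on hydrogen) in a conductor-like polarizable continuum model of acetonitrile is 6.5 kcal/mol higher than counted from the separated molecules. One caution: in a basis of this size each partner borrows the other's basis functions once the two are close, which lowers the complex and the transition state by a few kcal/mol against the separated molecules (basis-set superposition).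

The step leads to the two neutral products. The path has a reaction energy of -6.7 kcal/mol in electronic energy between the minima at the two ends of the path at ωB97M-V/def2-TZVP//B3LYP-D3(BJ)/ma-def2-SVP (with p functions on hydrogen) in a conductor-like polarizable continuum model of acetonitrile. Its ends also show a reaction energy of -3.6 kcal/mol in electronic energy between the minima at the two ends of the path at B3LYP-D3(BJ)/ma-def2-SVP (with p functions on hydrogen) in a conductor-like polarizable continuum model of acetonitrile. The step has a reaction energy of -18.7 kcal/mol in electronic energy between the separate, relaxed molecules of the two sides at ωB97M-V/def2-TZVP//B3LYP-D3(BJ)/ma-def2-SVP (with p functions on hydrogen) in a conductor-like polarizable continuum model of acetonitrile. The blind forecast of -35.0 kcal/mol for the reaction energy in electronic energy between the separate, relaxed molecules of the two sides at ωB97M-V/def2-TZVP//B3LYP-D3(BJ)/ma-def2-SVP (with p functions on hydrogen) in a conductor-like polarizable continuum model of acetonitrile proved 16.3 kcal/mol too low.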